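The forecaster thought of one thing on seeing `CC(=O)O/[CH:4]=[CH:5]/[CH:6]=[CH2:8].FC[CH:2]=[O:9]>>CC(=O)O[C@@H:4]1[CH:5]=[CH:6][CH2:8][C@H:2](CF)[O:9]1`: a diene closing onto an aldehyde carbonyl. The step drawn here, read from left to right, is a hetero-Diels-Alder reaction of a diene with a heterodienophile. Partner A is `[CH2:8]=[CH:6]/[CH:5]=[CH:4]/OC(C)=O`, which bears C4, C5, C6 and C8, and partner B is `[O:9]=[CH:2]CF`, which bears C2 and O9.

The drawing alone settles the bookkeeping. C8-C2 forms and C4-O9 forms, so a ring of six atoms closes. The acetoxy group stands on C4 and the fluoromethyl group on C2. C6-C5 rises to a double bond, while C5-C4 drops to a single bond, C8-C6 drops to a single bond and C2-O9 drops to a single bond.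

The forecaster reasoned that the acetoxy group on C4 would raise the energy of the diene and put the largest nucleophilic weight on the far end, C8. It reasoned that the fluoromethyl group would pull density from the carbonyl and make C2 the most electrophilic site of partner B. The main orbital contact should then run between C8 and C2, and that bond should be well advanced at the saddle point. The forecaster expected C4-O9 to stay long, since O9 should be a weak nucleophile. The forecaster expected the strong carbonyl pi bond and the small share of the oxygen end in the bonding to keep the barrier up. It expected the fluoromethyl group and the acetoxy diene to bring the barrier down somewhat. The forecaster judged that the transition state would sit at a central position along the path, with the oxygen approach keeping charge separation in check.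

Now the computed saddle point, starting with the carbon-carbon bond. The optimised structure has C8-C2 measuring 2.01 Å at the transition state, set against C8-C2 measuring 1.53 Å at the product end of the path. The blind forecast of 2.08 Å for C8-C2 at the transition state was 0.07 Å too long, which counts as a hit.

Then the carbon-oxygen bond. For this link the calculation has C4-O9 measuring 2.10 Å, beside C4-O9 measuring 1.39 Å at the product end of the path. The blind forecast of 2.42 Å for C4-O9 at the transition state was 0.32 Å too long.

With the geometry in hand, a chemist wants to know how hard the step is to run. For the energies, energies are given in electronic energy at ωB97M-V/def2-TZVP//B3LYP-D3(BJ)/def2-SVP in the gas phase and a barrier is counted from the separated molecules, unless something else is named. In the calculation the step as a whole comes with a -34.2 kcal/mol reaction energy at ωB97M-V/def2-TZVP//B3LYP-D3(BJ)/def2-SVP in the gas phase, in electronic energy, between the separate, relaxed molecules of the two sides. Now the height of the climb. One set of structures, the saddle point and the minima on both sides as optimised at B3LYP-D3(BJ)/def2-SVP, gives a barrier in electronic energy above the separated molecules in the gas phase of 11.9 kcal/mol at B3LYP-D3(BJ)/def2-SVP, 15.9 kcal/mol at M06-2X/6-311+G(d,p), 17.6 kcal/mol at ωB97X-D/6-311+G(d,p), 19.1 kcal/mol at ωB97X-D/def2-TZVP and 17.3 kcal/mol at ωB97M-V/def2-TZVP. The blind forecast of 22.0 kcal/mol for the barrier in electronic energy above the separated molecules at ωB97M-V/def2-TZVP//B3LYP-D3(BJ)/def2-SVP in the gas phase was 4.7 kcal/mol too high.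

What remains is the look of the saddle point, and a chemist reads that from the electrons and the bonds. Charges are IAO charges and bond orders are Wiberg bond orders in the IAO basis, at B3LYP-D3(BJ)/def2-SVP. Start with the orbitals of the two partners. The gap from the HOMO of partner B to the LUMO of partner A at B3LYP-D3(BJ)/def2-SVP, 6.4 eV, is larger than the gap from the HOMO of partner A to the LUMO of partner B at B3LYP-D3(BJ)/def2-SVP, 4.9 eV. On the charge side, partner A has given up 0.25 e of charge at the transition state, and partner B has taken up 0.25 e of charge at the transition state.

Next come the two new bonds, with C8-C2 with a bond order of 0.48 at the transition state and C4-O9 with a bond order of 0.28. The diene carbons show C6-C5 with a bond order of 1.43, C8-C6 with a bond order of 1.39 and C5-C4 with a bond order of 1.41. The carbonyl shows C2-O9 with a bond order of 1.44. C8-C2 has covered 47% of the way to its product bond order, and C4-O9 has covered 27% of the way to its product bond order. On average the two forming bonds stand at 37% of their change in bond order, and the structure has a synchronicity of 0.73 at the transition state. The path has a single stage. That leaves the position of the saddle point along this path. The blind forecast that the transition state would be central does not hold: the transition state is early.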